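Start with what sits on the reacting atoms in `C[N-:1][N+:8]#[C:6]C(F)(F)F.Fc1cc(F)cc([C:9]#[N:3])c1>>C[n:1]1[n:8][c:6](C(F)(F)F)[n:3][c:9]1-c1cc(F)cc(F)c1`. The step drawn here, read from left to right, is a 1,3-dipolar cycloaddition of a nitrile imine to a cyano group. The nitrile imine carries a methyl group on N1, which also bears the formal minus charge, and a trifluoromethyl group on C6. Between them stands N8, with the formal plus charge and no group of its own. The other molecule is a benzonitrile with a fluorine at each of the two meta positions of its benzene ring. Its cyano carbon, C9, is joined to that ring and triple-bonded to N3, and N3 is the bare end of the cyano group.

Two new bonds have to be made. C6-N3 forms between the carbon that holds the trifluoromethyl group and the cyano nitrogen. N1-C9 forms between the nitrogen that holds the methyl group and the cyano carbon. C6-N8 and N3-C9 are each drawn triple on the left, and on the right each is a bond of the new ring. The product, `C[n:1]1[n:8][c:6](C(F)(F)F)[n:3][c:9]1-c1cc(F)cc(F)c1`, is a triazole, a five-membered ring of three nitrogens and two carbons, drawn with a formal charge on neither N1 nor N8. The methylated nitrogen N1 ends up next to C9, the carbon with the aryl group, and N3 stands between the ring carbons C6 and C9.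

Every structure stays as optimised in the gas phase; a solvent model changes the energy alone; as its zero a barrier has the separated molecules; all barriers rest on electronic energies from B3LYP-D3(BJ)/def2-SVP. For this step the calculation gives a barrier of 4.0 kcal/mol in the gas phase and of 7.8 kcal/mol in a conductor-like polarizable continuum model of acetonitrile: the change of medium shifts the barrier by +3.8 kcal/mol. Looking at all 48 counted steps of this class, this change of medium moves the barrier by +3.7 kcal/mol in the median; +2.2 kcal/mol to +4.7 kcal/mol covers eight of ten steps; this step is one of the counted; it lies within that span. Where a further step of this class comes in, its barrier in the gas phase plus 3.7 kcal/mol stands for the one in the conductor-like model of acetonitrile, the margin being 1.5 kcal/mol, the farthest that the span runs from its median; the margin is as wide as the shift scatters in the class and says nothing of a model's accuracy. Worked through for this step, 4.0 kcal/mol plus 3.7 kcal/mol equals 7.7 kcal/mol, while the conductor-like model of acetonitrile gives 7.8 kcal/mol; the gap, 0.1 kcal/mol, lies inside the margin; had nothing been added, 3.8 kcal/mol would lie between the two.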